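Two ethers differ in one group: `[CH2:7]=[CH:5][C@H:6]([O:2][C:8](=[CH2:9])C)c1ccco1` and `[CH2:7]=[CH:5][C@H:6]([O:2][C:8](=[CH2:9])C)c1ccccc1Cl`. In each, the oxygen O2 links C6 to C8. C8 carries a methyl group and the methylene end C9, and C6 carries a hydrogen and a vinyl group, attached through C5 and ending in C7. The remaining group on C6 is what varies: a 2-furyl ring in one ether, and in the other a 2-chlorophenyl ring, with chlorine on the ring atom next to the point of attachment. The varied group therefore stands directly on an atom that loses a bond.

The step for the 2-furyl member is drawn as `C[C:8]([O:2][C@H:6](c1ccco1)[CH:5]=[CH2:7])=[CH2:9]>>C[C:8](=[O:2])[CH2:9][CH2:7]/[CH:5]=[CH:6]/c1ccco1`. C9-C7 forms and O2-C6 breaks, while C8-O2 and C5-C6 rise to double bonds and C5-C7 and C8-C9 drop to single bonds. The 2-chlorophenyl member undergoes the same change, and the reacting atoms of both form a ring of six atoms, a boat at the transition state.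

What should a change on C6 do to the barrier? The forecaster expected positive charge to build up on C6 at the transition state. The forecaster reasoned that a group able to stabilize that charge should lower the barrier. It thought the 2-furyl ring would do this well through its ring oxygen. The 2-chlorophenyl ring should do it less well, since its chlorine would withdraw charge. It also expected the ortho chlorine to press on the boat more than the furan ring would. The forecaster concluded that the 2-furyl member would have the lower barrier, and it guessed a size for the gap.

Energies come next: energies are given in electronic energy at ωB97M-V/def2-TZVP//B3LYP-D3(BJ)/def2-SVP in the gas phase and a barrier is counted from the reactant at its lowest located minimum, unless something else is named. The blind forecast that the 2-furyl member would have the lower barrier holds: the barrier in electronic energy above the reactant at its lowest located minimum at ωB97M-V/def2-TZVP//B3LYP-D3(BJ)/def2-SVP in the gas phase for the 2-furyl member, 30.7 kcal/mol, is lower than that for the 2-chlorophenyl member, 35.0 kcal/mol. For the size of the gap, the blind forecast of 2.5 kcal/mol for the gap by which the 2-furyl member would lie below the other, both barriers taken in electronic energy above the reactant at its lowest located minimum at ωB97M-V/def2-TZVP//B3LYP-D3(BJ)/def2-SVP in the gas phase, came out 1.8 kcal/mol too small, which counts as a hit. In the calculation, the barrier in electronic energy above the reactant at its lowest located minimum at ωB97M-V/def2-TZVP//B3LYP-D3(BJ)/def2-SVP in the gas phase of the 2-chlorophenyl member lies 4.3 kcal/mol above that of the 2-furyl member.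

What do the two transition states look like? Bond orders are Wiberg bond orders in the IAO basis, at B3LYP-D3(BJ)/def2-SVP. The varied group sits on C6, the atom that parts from oxygen. The bond to look at next is O2-C6. The two members are about the same in the O2-C6 distance and the mean share of their change in bond order that the two forming and breaking bonds have made, all at the transition state.

The other bond in the drawing is C9-C7, which forms between the methylene end C9 and the vinyl end C7. For this bond, C9-C7 at the transition state of the 2-furyl member, 2.66 Å, is longer than that bond at the transition state of the 2-chlorophenyl member, 2.59 Å.

How do the two bonds stand against each other within each member? Here O2-C6 is further along than C9-C7 at the transition state of the 2-furyl member, and O2-C6 is further along than C9-C7 at the transition state of the 2-chlorophenyl member.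

How evenly do the two bonds change? The synchronicity at the transition state of the 2-chlorophenyl member, 0.54, is larger than that at the transition state of the 2-furyl member, 0.47.

Where does the step end? The reaction energy in electronic energy between the reactant and the product, each at its lowest located minimum at ωB97M-V/def2-TZVP//B3LYP-D3(BJ)/def2-SVP in the gas phase for the 2-furyl member, -25.0 kcal/mol, is lower than that for the 2-chlorophenyl member, -21.2 kcal/mol.

Which distance at the transition state goes along with the barrier in this pair?

In this pair the lower barrier in electronic energy above the reactant at its lowest located minimum at ωB97M-V/def2-TZVP//B3LYP-D3(BJ)/def2-SVP in the gas phase goes with the longer C9-C7 distance at the transition state.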